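How close can somebody get to this step with nothing but the structures in hand?

Let us take it slowly. The forecaster could see the structures, the bonds that change, the level and the medium, and it could see no number of the calculation: no energy, no length, no bond order. So stand where it stood and look at the drawing.

`CO[C:2](=O)[C@@:7]1(C)[CH:4]=[CH:5][C:9](c2ncco2)=[CH:3]1>>CO[C:2](=O)[C@H:3]1[C:7](C)=[CH:4][CH:5]=[C:9]1c1ncco1`

Read the left side first. The ring has five carbons: C7, C4, C5, C9 and C3. C7 carries a methyl group and the ester group, whose carbonyl carbon is C2. C4 and C5 are joined by a double bond, as are C9 and C3, and C9 also carries the oxazolyl group. Now the right side. C2 is bonded to C3, which also holds a hydrogen, and C7 keeps its methyl group. So C2-C7 breaks and C2-C3 forms. Around the ring, C7-C4 rises to a double bond, C9-C5 rises to a double bond, C3-C9 drops to a single bond and C5-C4 drops to a single bond.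

As drawn, from left to right, this step is a [1,5]-sigmatropic shift of an acyl group around a cyclopentadiene ring.

From here the forecaster had to reason. The forecaster reasoned that carbonyl-type groups should migrate easily around such a ring. It reasoned that the trigonal migrating carbon could interact with both ring termini at once. For the barrier the forecaster expected a value typical of ester migrations on cyclopentadienes. Two long partial bonds of similar length were expected, with C2 bridging C3 and C7. The forecaster expected the product side to lie slightly downhill, and mistakenly inferred that the breaking bond C2-C7 should be a little longer than the forming bond C2-C3; by Hammond's postulate, a downhill step points to an earlier transition state, with the breaking bond the shorter. The forecaster judged the shift nearly degenerate in electronic terms, so the transition state should sit roughly midway along the path.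

Now to the calculation, one item at a time. The path has a single stage.

Start with the bond that breaks. The calculation has C2-C7 measuring 1.53 Å at the reactant end of the path and C2-C7 measuring 1.88 Å at the transition state. The forecast of 2.20 Å for C2-C7 was 0.32 Å too long.

Then take the bond that forms. The optimised structures have C2-C3 measuring 1.52 Å at the product end of the path and C2-C3 measuring 1.89 Å at the transition state. The forecast of 2.15 Å for C2-C3 was 0.26 Å too long. C2-C3 at the transition state, 1.89 Å, and C2-C7, 1.88 Å, are about the same.

Lengths are one way of looking at the saddle point, and bond orders are another. The bond orders are of Wiberg's kind, in the IAO basis and the charges are IAO charges. The two bonds to C2 carry a bond order of 0.42 for C2-C3 at the transition state and a bond order of 0.44 for C2-C7. Two of the ring bonds show a bond order of 1.28 for C7-C4 and a bond order of 1.33 for C9-C5. The remaining two on the list show a bond order of 1.31 for C3-C9 and a bond order of 1.50 for C5-C4.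

Charges can be set side by side as well, each atom at both points. The migrating carbon C2 has 0.52 e on C2 at the reactant end of the path and 0.51 e on C2 at the transition state. The carbon it leaves, C7, has -0.01 e on C7 at the reactant end of the path and 0.02 e on C7 at the transition state. The carbon it reaches, C3, has -0.13 e on C3 at the reactant end of the path and -0.13 e on C3 at the transition state.

How far have the two main bonds come? C2-C3 has made 44% of its change in bond order, and C2-C7 has made 53% of its change in bond order. The two forming and breaking bonds have made 48% of their change in bond order on average. On the position of the transition state along the path, the blind forecast that the transition state would be central holds: the transition state is central.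

That leaves the energies, so we need to fix what they mean. The level is B3LYP-D3(BJ)/def2-SVP in the gas phase and the energies are given in free energy (low modes after Grimme, 1 M), unless something else is named; a barrier is counted from the minimum at the reactant end of the path. The two ends of the path are separated by a reaction energy in free energy (low modes after Grimme, 1 M) between the minima at the two ends of the path at B3LYP-D3(BJ)/def2-SVP in the gas phase that comes to -7.3 kcal/mol. At this level, the product side lies further downhill than the forecaster expected.

What of a continuum medium? Going from the gas phase to the SMD (solvation model based on density) continuum model of toluene at B3LYP-D3(BJ)/def2-SVP, in electronic energy, moves the barrier, counted from the minimum at the reactant end of the path, by 0.3 kcal/mol, which counts as about the same. Going from the gas phase to the SMD (solvation model based on density) continuum model of acetonitrile at B3LYP-D3(BJ)/def2-SVP, in electronic energy, moves the barrier, counted from the minimum at the reactant end of the path, by 0.6 kcal/mol, which counts as about the same.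

Three other levels then give the climb. One is a barrier in free energy (low modes after Grimme, 1 M) above the minimum at the reactant end of the path at M06-2X/6-31G(d)//B3LYP-D3(BJ)/def2-SVP in the gas phase that comes to 25.5 kcal/mol. Next comes a barrier in free energy (low modes after Grimme, 1 M) above the minimum at the reactant end of the path at M06-2X/def2-TZVP//B3LYP-D3(BJ)/def2-SVP in the gas phase that comes to 25.9 kcal/mol. The third is a barrier in free energy (low modes after Grimme, 1 M) above the minimum at the reactant end of the path at ωB97X-D/6-311+G(d,p)//B3LYP-D3(BJ)/def2-SVP in the gas phase that comes to 27.0 kcal/mol.

Last, back at the level of the geometries, the calculation gives a barrier in free energy (low modes after Grimme, 1 M) above the minimum at the reactant end of the path at B3LYP-D3(BJ)/def2-SVP in the gas phase that comes to 24.8 kcal/mol. The blind forecast of 24.0 kcal/mol for the barrier in free energy (low modes after Grimme, 1 M) above the minimum at the reactant end of the path at B3LYP-D3(BJ)/def2-SVP in the gas phase was 0.8 kcal/mol too low, which counts as a hit.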